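I start with the drawing: `C[c:5]1oc(=O)[cH:8][cH:3][cH:1]1.CO[C:2]#[C:6]C>>CO[C:2]1=[C:6](C)[C@:5]2(C)OC(=O)[C@H:8]1[CH:3]=[CH:1]2`. That is the methyl member. The ring molecule is `C[c:5]1[cH:1][cH:3][cH:8]c(=O)o1`, and the partner is `C[C:6]#[C:2]OC`. The ring has six atoms, one of them oxygen. C5 is bonded to that ring oxygen and carries the methyl group. C8 sits next to the ring carbonyl carbon and carries a hydrogen. On the partner, C2 carries the methoxy group and C6 carries a methyl group.

Two bonds form: C8-C2 and C5-C6. The product is `CO[C:2]1=[C:6](C)[C@@:5]2(C)[CH:1]=[CH:3][C@@H:8]1C(=O)O2`. I read the rest off it. C3-C1 rises to a double bond. C8-C3 and C1-C5 drop to single bonds. C2-C6 goes from a triple to a double bond. The ring oxygen and its carbonyl carbon stay on as a bridge.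

The trifluoromethyl member has `O=c1[cH:8][cH:3][cH:1][c:5](C(F)(F)F)o1` as its ring and the same partner. I commit to this reading: the one change sits directly on C5, an atom that gains a new bond.

From the structures one would expect the methoxy group to push density toward C6. The forecaster reasoned that the ester group would drain density from the ring. It reasoned that the partner would donate into the ring, and that a poorer ring would give a lower barrier. The forecaster judged that a methyl group would add slightly to the density at C5 and work against attack by C6. It thought that a trifluoromethyl group would pull density out of C5 and lower the accepting orbital of the ring. The forecaster expected C5 to be a better partner for C6 in that case. The forecaster expected the trifluoromethyl member to have the lower barrier, and it guessed the size of the gap as well.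

Unless something else is named, an energy here is an electronic energy at ωB97M-V/def2-TZVP on geometries from B3LYP-D3(BJ)/def2-SVP in the gas phase, and a barrier is counted from the separated molecules. On the order of the two barriers: the blind forecast that the trifluoromethyl member would have the lower barrier holds: the barrier in electronic energy above the separated molecules at ωB97M-V/def2-TZVP//B3LYP-D3(BJ)/def2-SVP in the gas phase for the methyl member, 25.7 kcal/mol, is higher than that for the trifluoromethyl member, 24.0 kcal/mol. The blind forecast of 3.0 kcal/mol for the gap by which the trifluoromethyl member would lie below the other, both barriers taken in electronic energy above the separated molecules at ωB97M-V/def2-TZVP//B3LYP-D3(BJ)/def2-SVP in the gas phase, came out 1.3 kcal/mol too large, which counts as a hit.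

With the one group on C5 changed, the calculation says that the barrier in electronic energy above the separated molecules at ωB97M-V/def2-TZVP//B3LYP-D3(BJ)/def2-SVP in the gas phase of the methyl member lies 1.7 kcal/mol above that of the trifluoromethyl member.

Now I look at each transition state. I take the two forming bonds inside each member. For the trifluoromethyl member, C5-C6 at the transition state of the trifluoromethyl member, 2.19 Å, is shorter than C8-C2, 2.38 Å. For the methyl member, C5-C6 at the transition state of the methyl member, 2.21 Å, is shorter than C8-C2, 2.32 Å.

The bond on the changed atom is C5-C6, and I compare it across the members. By bond order is meant the Wiberg bond order in the IAO basis, at B3LYP-D3(BJ)/def2-SVP. Across the pair, the two members are about the same in the C5-C6 distance and the mean share of their change in bond order that the two forming bonds have made, all at the transition state.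

The other forming bond is C8-C2. Here I set the two structures side by side: C8-C2 at the transition state of the methyl member, 2.32 Å, is shorter than that bond at the transition state of the trifluoromethyl member, 2.38 Å.

How evenly do the two bonds change? The synchronicity at the transition state of the trifluoromethyl member, 0.79, is smaller than that at the transition state of the methyl member, 0.86. And where on the path do these structures stand? The transition state is early in both members.

Where does the step end? The reaction energy in electronic energy between the separate, relaxed molecules of the two sides at ωB97M-V/def2-TZVP//B3LYP-D3(BJ)/def2-SVP in the gas phase for the trifluoromethyl member, -47.4 kcal/mol, is lower than that for the methyl member, -43.3 kcal/mol.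

The two members have a second pair of barriers to look at: the barrier in electronic energy above the separated molecules at B3LYP-D3(BJ)/def2-SVP in the gas phase for the methyl member, 21.1 kcal/mol, is higher than that for the trifluoromethyl member, 18.2 kcal/mol.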